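Look at what sits on the reacting atoms in this reaction: `CCC/[C:4]([CH-:5][N+:7]#[C:1]C)=[N:6]\C>>CCC[c:4]1[cH:5][n:7][c:1](C)[n:6]1C`. As drawn, from left to right, this step is a ring closure of a C-imidoyl nitrile ylide to an imidazole.

C1 carries a methyl group, and a triple bond joins it to N7. What does N7 carry? It has a formal positive charge and no group of its own, with C1 and C5 as its two neighbours. C5 bears one hydrogen and a formal negative charge. C4 bears the propyl group, and a double bond joins it to N6. N6 carries the other methyl group.

Now read along the chain: C1, N7, C5, C4, N6. You have five atoms in an open row, with C1 at one end and N6 at the other, and no bond between those two ends in the reactant.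

Which bonds have to change? C1-N6 forms, and it is the one new bond of the step. Nothing breaks, and no atom enters or leaves: reactant and product are made of the same atoms. C5-C4, a single bond as drawn in the reactant, gains double-bond character. What becomes of the triple bond and the double bond you just met? C1-N7 and C4-N6 both stand as bonds of the new ring in the product: in its Kekulé form, C1-N7 has dropped to a double bond and C4-N6 to a single bond.

What is new in the product is that five-membered ring. N6 now bears C1, C4 and its methyl group, N7 still bears no group outside the ring, and the formal charges on N7 and C5 are gone.

Gas phase, electronic energies, barriers from the reactant at its lowest located minimum; the geometries come from B3LYP-D3(BJ)/def2-SVP. At B3LYP-D3(BJ)/def2-SVP this step's barrier is 2.6 kcal/mol, at B3LYP-D3(BJ)/def2-TZVP 2.9 kcal/mol: a move by +0.3 kcal/mol. Over 40 steps of the class, computed alike, that change has a median of +0.4 kcal/mol; its middle eight tenths run from -0.1 kcal/mol to +0.7 kcal/mol: this step lies inside that span. A small median move, +0.4 kcal/mol: what counts on a next step of this class computed alike is the allowance, 0.5 kcal/mol around the barrier at B3LYP-D3(BJ)/def2-SVP with the median added: it held in eight of ten or more of these steps. For this step too the sum came within the allowance: 3.0 kcal/mol, 0.1 kcal/mol from its barrier at B3LYP-D3(BJ)/def2-TZVP; taken as it is, the barrier at B3LYP-D3(BJ)/def2-SVP misses that at B3LYP-D3(BJ)/def2-TZVP by 0.3 kcal/mol; this step is itself among the 40 steps counted.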